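`COc1ccccc1[C:9]1=[C:4](C(F)(F)F)[CH2:5][N:2]=[N:3][CH2:7]1`

Which bonds have to be made and broken here, and between which atoms? Two must break, C5-N2 and C7-N3, and you can read that straight off the reaction as drawn: `COc1ccccc1[C:9]1=[C:4](C(F)(F)F)[CH2:5][N:2]=[N:3][CH2:7]1>>COc1ccccc1[C:9]([C:4](C(F)(F)F)=[CH2:5])=[CH2:7].[N:2]#[N:3]`. As drawn, from left to right, this step is a retro-Diels-Alder loss of dinitrogen from a 3,6-dihydropyridazine to a diene.

Start with the reactant. What do you see? A six-membered ring of C9, C4, C5, N2, N3 and C7, with the two nitrogens side by side and joined by a double bond, N3-N2. Each nitrogen is bonded to a ring methylene: N2 to C5, and N3 to C7. The carbon-carbon double bond of the ring joins C4 and C9. What sits on those two carbons? C4 carries the trifluoromethyl group. C9 carries a phenyl ring with a methoxy group on the carbon next to the point of attachment. Beyond their ring bonds, C5 and C7 carry hydrogens and nothing else.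

Now the changes. When C5-N2 and C7-N3 break, the two nitrogens leave the ring as one molecule of dinitrogen, and N3-N2 becomes a triple bond. C5-C4 rises to a double bond, C9-C7 rises to a double bond, and C4-C9 drops to a single bond. Is any pair of atoms newly joined? None is: every bond that gains order links two atoms already bonded in the reactant. And what do you have on the carbon side? An open-chain diene, with methylene ends at C5 and C7 on the central pair C4 and C9, which keep the trifluoromethyl group and the methoxyphenyl ring.

Geometries from B3LYP-D3(BJ)/def2-SVP; on them electronic energies in the gas phase, barriers from the reactant at its lowest located minimum. This step's barrier is 12.6 kcal/mol at M06-2X/def2-TZVP and 13.4 kcal/mol at ωB97M-V/def2-TZVP: it moves by +0.8 kcal/mol. Eight of ten of the 326 steps of its class computed alike show a move between +0.9 kcal/mol and +1.5 kcal/mol, with a median of +1.1 kcal/mol: this step lies under the lower end of that span. Add the class's median to a barrier at M06-2X/def2-TZVP: in eight of ten or more of these steps the sum lay within 0.4 kcal/mol of the barrier at ωB97M-V/def2-TZVP; on a next step of the class allow for as much. On this step itself 12.6 kcal/mol with the median added gives 13.7 kcal/mol, 0.3 kcal/mol from the 13.4 kcal/mol at ωB97M-V/def2-TZVP: within that allowance.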